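`[Ru:1]<-1(=[CH:5]C)([Cl:6])(<-[C]2N(C=CN2c2c(C)cc(cc2C)C)c2c(C)cc(cc2C)C)([Cl:4])<-[CH2:2]=[CH:3]1CC1C(c2ccccc2C1=O)=O`

The groups next to the metal open the reading of this step, with Ru1 at the centre of every ligand: `[Ru:1]<-1(=[CH:5]C)([Cl:6])(<-[C]2N(C=CN2c2c(C)cc(cc2C)C)c2c(C)cc(cc2C)C)([Cl:4])<-[CH2:2]=[CH:3]1CC1C(c2ccccc2C1=O)=O>>[Ru:1]1([Cl:4])([Cl:6])([C@@H:3](CC2C(c3c(cccc3)C2=O)=O)[CH2:2][C@@H:5]1C)<-[C]1N(c2c(C)cc(C)cc2C)C=CN1c1c(cc(C)cc1C)C`. In the starting complex Ru1 bears a dimesityl imidazolylidene carbene and two chloride ligands. Beside these, Ru1 holds the ethylidene carbon C5 by a double bond and the alkene C2-C3 side-on. C5 bears a methyl group, C2 is a terminal methylene, and C3 bears a side chain with an indanedione ring system at its end. An arrow in the drawing marks a ligand atom that lends electrons to the metal, and arrows from neighbouring carbons stand for one side-on hold. Geometries and energies rest on the neural network potential OrbMol v2; OrbMol v2 imitates ωB97M-V/def2-TZVPD, and a small network trained at this level on like steps corrected geometries and energies alike. The complex was computed as a singlet throughout.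

Reading the two drawings side by side gives the event. In the drawing C5-C2 forms; the side-on hold of the alkene gives way to a bond from C3 to Ru1. What happens here is a cycloaddition of a bound alkene to a ruthenium-carbon double bond. The second drawing shows a ruthenacyclobutane, a ring of Ru1, C3, C2 and C5, with the methyl group on C5 and the indanedione side chain on C3, and with both chlorides and the carbene still on Ru1. At the end C2 is within reach of Ru1, a contact that is not drawn.

The drawing leaves several matters open. How far has the new bond advanced at the transition state, and does the ruthenium-carbon double bond stretch early or late? Does the alkene bond open before the ring is complete? Does the contact between Ru1 and C2 persist? What happens to the chloride pair, and how much energy separates the points?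

C5-C2 moves from 2.26 Å in the transition state to 1.58 Å after the step. Ru1-C5 goes from 1.81 Å before the step to 1.83 Å at the saddle point and to 1.95 Å after the step. C3-C2 runs from 1.36 Å before the step to 1.39 Å in the transition state and to 1.59 Å after the step. Ru1-C3 is 2.18 Å in the transition state and 1.94 Å after the step, and Ru1-C2 is 2.32 Å at the saddle point and 2.20 Å after the step. The angle Cl4-Ru1-Cl6 runs from 174° before the step to 177° at the transition state and to 179° after the step. The scale is gas-phase electronic energy, from the starting form. The step crosses a barrier of 1.1 kcal/mol. One starting conformer lies behind the barrier. The second minimum sits 6.0 kcal/mol below the first, which leaves 7.1 kcal/mol for the reverse step. In one direction, forward or back, the barrier is near the method's error, and the electronic energies hold no zero-point energy.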